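`COC(=O)C[C:7]#[N+:3][S-:2].FC(F)(F)[C:6]#[CH:4]>>COC(=O)C[c:7]1[n:3][s:2][cH:4][c:6]1C(F)(F)F`

`COC(=O)C[C:7]#[N+:3][S-:2].c1cncc([C:6]#[CH:4])c1>>COC(=O)C[c:7]1[n:3][s:2][cH:4][c:6]1-c1cccnc1`

The two reactions drawn here belong to one class: read from left to right, each is a 1,3-dipolar cycloaddition of a nitrile sulfide to an alkyne.

The trifluoromethyl member and the 3-pyridyl member differ in one group, the one on alkyne carbon C6: trifluoromethyl in the one reaction, 3-pyridyl in the other. That group sits directly on C6, a reacting atom. The other alkyne carbon, C4, carries a plain hydrogen, so both alkynes are terminal.

The partner is the same molecule in both reactions, a nitrile sulfide. Its reacting chain runs C7, N3, S2, with a triple bond between C7 and N3, a positive charge drawn on N3 and a negative charge drawn on S2. C7 carries a methylene group, and that methylene leads on to a methyl ester, which stays untouched in the drawing.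

Two bonds form in each reaction: C7-C6 and S2-C4. No bond breaks in the drawing. C7-N3 and C6-C4, both drawn triple on the left, stand as ring bonds on the right.

Each product holds a five-membered isothiazole ring. Read round the ring, its atoms are S2, N3, C7, C6 and C4, and S2 closes back onto C4. In the product, C7 bears the methylene and ester side chain, and its ring neighbour C6 bears the varied group. C4 keeps its hydrogen.

Which barrier is the lower is said only for gaps over 1.0 kcal/mol; all barriers here are electronic energies in the gas phase; the energies at both levels rest on the geometries optimised at B3LYP-D3(BJ)/def2-SVP; both members' barriers are counted from the separated molecules.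

The trifluoromethyl member comes to a barrier of 6.9 kcal/mol at M06-2X/def2-TZVP, the 3-pyridyl member to one of 8.7 kcal/mol; between the two lies a gap of 1.8 kcal/mol, the trifluoromethyl member being the lower.

The barriers at ωB97M-V/def2-TZVP are 5.5 kcal/mol for the trifluoromethyl member and 7.1 kcal/mol for the 3-pyridyl member, a gap of 1.6 kcal/mol with the trifluoromethyl member as the lower.

Between M06-2X/def2-TZVP and ωB97M-V/def2-TZVP the two barriers move by -1.4 kcal/mol (the trifluoromethyl member) and -1.6 kcal/mol (the 3-pyridyl member): the gap (the 3-pyridyl member's barrier less the trifluoromethyl member's) goes from +1.8 kcal/mol to +1.6 kcal/mol and so moves by 0.2 kcal/mol.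

Among 363 counted pairs that 281 reactions of the class form, the same change of level moves a barrier by 1.9 kcal/mol in the median and a pair's gap by 0.1 kcal/mol, sizes without sign; eight of ten gaps move by 0.4 kcal/mol or less; of the 131 pairs whose gap is called at M06-2X/def2-TZVP, the order is kept at ωB97M-V/def2-TZVP by 108, turned round by none and too close to call for 23; this pair is among those counted.

If a further pair of this class is in question, carry the gap over from M06-2X/def2-TZVP to ωB97M-V/def2-TZVP unchanged and allow 0.4 kcal/mol, which covers eight cases of ten; against a gap's 0.1 kcal/mol, a barrier's own median move is 1.9 kcal/mol: twice as much or more; these numbers are on the change of level alone, not on how true either level is.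

The gap of this pair moves by 0.2 kcal/mol, which lies within the 0.4 kcal/mol of eight in ten; and the order stands: the lower barrier is the trifluoromethyl member's at M06-2X/def2-TZVP and at ωB97M-V/def2-TZVP.

How often such an estimate holds was counted on some computed cases of the class; for further cases it may hold less often.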